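Which bonds have to be made and broken in `CC(=O)c1ccc([C:6](=[O:3])[CH:7]=[C:8]=[O:1])cc1.C[C:2]#[CH:4]>>CC(=O)c1ccc(-[c:6]2[o:3][c:2](C)[cH:4][c:8](=[O:1])[cH:7]2)cc1`, and what does the barrier of this step come to?

The step drawn here, read from left to right, is a [4+2] cycloaddition of an alpha-oxoketene with an alkyne to a 4H-pyran-4-one.

Two bonds have to be made, O3-C2 and C8-C4, and no bond breaks outright. Each of the two new bonds joins an atom of the alpha-oxoketene to an atom of the alkyne, so let us look at what those atoms carry in each molecule.

Start with the alpha-oxoketene. Its ketone carbon C6 holds O3 by a double bond and also carries an aromatic ring, which has an acetyl group at the para position. C6 is joined by a single bond to C7, which bears one hydrogen. C7 is doubly bonded to the ketene carbon C8, and C8 is doubly bonded to O1. The atoms O3, C6, C7 and C8 form the chain that the alkyne bridges.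

Now the alkyne. Its two ends differ: C2 bears a methyl group, C4 bears one hydrogen, and a triple bond joins them. O3 bonds to the methyl-bearing end, and C8 bonds to the hydrogen-bearing end.

Four drawn bonds change their order as well. O3-C6 drops to a single bond, C6-C7 rises to a double bond, C7-C8 drops to a single bond, and the triple bond C2-C4 drops to a double bond. The aromatic ring and the acetyl group take part in none of these changes.

The product has one new six-membered ring with a single oxygen in it. There C6 bears the aromatic ring, C2 the methyl group, C4 and C7 one hydrogen each, and C8 its oxygen O1 as a ring carbonyl.

Geometries from B3LYP-D3(BJ)/def2-SVP; on them electronic energies in the gas phase, barriers from the separated molecules.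

-0.7 kcal/mol: by so much this step's barrier moves from M06-2X/def2-TZVP, 20.3 kcal/mol, to ωB97M-V/def2-TZVP, 19.6 kcal/mol.

Over 127 steps of the class, computed alike, that change has a median of -1.0 kcal/mol; its middle eight tenths run from -1.6 kcal/mol to -0.3 kcal/mol: this step lies inside that span.

Add the class's median to a barrier at M06-2X/def2-TZVP: in eight of ten or more of these steps the sum lay within 0.7 kcal/mol of the barrier at ωB97M-V/def2-TZVP; on a next step of the class allow for as much.

For this step too the sum came within the allowance: 19.3 kcal/mol, 0.3 kcal/mol from its barrier at ωB97M-V/def2-TZVP; without the median added the miss is 0.7 kcal/mol; this step is one of the 127 steps counted.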